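In `[O-:3]/[C:6](=C/Br)[NH+:4]1CCC1`, N4 carries H4 and a formal positive charge, and O3 carries a formal negative charge. N4 and O3 both sit on C6, which is also double-bonded to a carbon bearing bromine. The ring of this molecule has four members, one nitrogen and three carbons. The second reactant, `[OH2:5]`, is a single water molecule in which O5 bears H5. As drawn, the reaction is `Br/C=[C:6](\[NH+:4]1CCC1)[O-:3].[OH2:5]>>Br/C=[C:6](\[N:4]1CCC1)[OH:3].[OH2:5]`. As drawn, from left to right, this step is a proton transfer step of an addition of a nitrogen nucleophile to a heterocumulene (the proton moves in the zwitterion over one relay molecule). H4-N4 and O5-H5 break, and H4-O5 and O3-H5 form. H4 thus ends on O5, and H5 ends on O3. The formal charges on N4 and O3 are gone in `[OH:3]/[C:6](=C/Br)[N:4]1CCC1`, where the ring remains and C6 keeps its double bond to the bromine-bearing carbon. The water molecule that leaves, `[OH2:5]`, holds the former H4 on O5 in place of H5.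

How high does the saddle point between these two ends stand? How does that figure move from one kind of energy to the next? And where does the step end? Here the level is ωB97M-V/def2-TZVP//B3LYP-D3(BJ)/ma-def2-SVP (with p functions on hydrogen) in a conductor-like polarizable continuum model of water, energies are told in electronic energy and a barrier is measured from the separated molecules, save where something else is named; the geometries were optimised in that medium too. Starting from the bare electronic energy, the calculation finds a barrier that comes to 7.8 kcal/mol above the separated molecules, in electronic energy at ωB97M-V/def2-TZVP//B3LYP-D3(BJ)/ma-def2-SVP (with p functions on hydrogen) in a conductor-like polarizable continuum model of water.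

Zero-point energy is the vibrational energy that a molecule retains even in its lowest quantum state. Once this term enters, the saddle point stands at a barrier that comes to 6.3 kcal/mol above the separated molecules, in electronic energy with zero-point energy at ωB97M-V/def2-TZVP//B3LYP-D3(BJ)/ma-def2-SVP (with p functions on hydrogen) in a conductor-like polarizable continuum model of water. Enthalpy is the next kind, with a barrier that comes to 4.8 kcal/mol above the separated molecules, in enthalpy at ωB97M-V/def2-TZVP//B3LYP-D3(BJ)/ma-def2-SVP (with p functions on hydrogen) in a conductor-like polarizable continuum model of water. The same correction can also be stated as a shift. At B3LYP-D3(BJ)/ma-def2-SVP (with p functions on hydrogen) in a conductor-like polarizable continuum model of water, enthalpy in place of electronic energy lowers the barrier, counted from the separated molecules, by 3.0 kcal/mol. The step to free energy yields a barrier that comes to 16.7 kcal/mol above the separated molecules, in free energy (harmonic, 1 atm) at ωB97M-V/def2-TZVP//B3LYP-D3(BJ)/ma-def2-SVP (with p functions on hydrogen) in a conductor-like polarizable continuum model of water. The treatment of the low modes is the next choice, and it gives a barrier that comes to 16.6 kcal/mol above the separated molecules, in free energy (low modes after Grimme, 1 atm) at ωB97M-V/def2-TZVP//B3LYP-D3(BJ)/ma-def2-SVP (with p functions on hydrogen) in a conductor-like polarizable continuum model of water. The standard state remains as the final choice. The harmonic treatment then gives a barrier that comes to 14.8 kcal/mol above the separated molecules, in free energy (harmonic, 1 M) at ωB97M-V/def2-TZVP//B3LYP-D3(BJ)/ma-def2-SVP (with p functions on hydrogen) in a conductor-like polarizable continuum model of water. With the low modes after Grimme, the calculation arrives at a barrier that comes to 14.7 kcal/mol above the separated molecules, in free energy (low modes after Grimme, 1 M) at ωB97M-V/def2-TZVP//B3LYP-D3(BJ)/ma-def2-SVP (with p functions on hydrogen) in a conductor-like polarizable continuum model of water.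

The step has a -1.0 kcal/mol reaction energy between the minima at the two ends of the path, in electronic energy at ωB97M-V/def2-TZVP//B3LYP-D3(BJ)/ma-def2-SVP (with p functions on hydrogen) in a conductor-like polarizable continuum model of water. The same path shows a 0.4 kcal/mol reaction energy between the minima at the two ends of the path, in electronic energy at B3LYP-D3(BJ)/ma-def2-SVP (with p functions on hydrogen) in a conductor-like polarizable continuum model of water.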